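`C[c:10]1[n:6][n:7][cH:8][n:5][n:1]1.CS[C:11]#[C:3]C>>CS[C:11]1=[C:3](C)[C@:10]2(C)[N:6]=[N:7][C@H:8]1[N:5]=[N:1]2`

`C[c:10]1[n:6][n:7][cH:8][n:5][n:1]1.CC[C:11]#[C:3]C>>CC[C:11]1=[C:3](C)[C@@:10]2(C)[N:6]=[N:7][C@@H:8]1[N:5]=[N:1]2`

The pair shown is made of two reactions of a single class: each time, from left to right as drawn, a Diels-Alder reaction of an azine with an alkyne.

The single change between the two structures stands on C11: the methylthio member carries a methylthio group there, bound through its sulfur, and the ethyl member an ethyl group, bound through its methylene carbon. On the left-hand side of each reaction stand two molecules: a six-membered azine ring of C10, N6, N7, C8, N5 and N1, with a methyl group on C10 and a hydrogen on C8, and an alkyne with the triple bond C3-C11 and a methyl group on C3. On the right-hand side stands one molecule, a bicycle with C10 and C8 as bridgeheads, joined by three two-atom bridges: C3-C11, N6-N7 and N1-N5. It has two bonds that the left-hand side lacks, C10-C3 and C8-C11. No bond between labelled atoms is gone as drawn. On the right-hand side C10-N1, C10-N6, N5-C8 and N7-C8 are single bonds, N1-N5 and N6-N7 are double bonds, and C3-C11 is a double bond. The changed group sits directly on an atom whose bonds change, on both sides of each reaction: on the alkyne carbon C11 on the left, and on the right on the same carbon, now bonded to C8.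

A reaction energy is, for both members, the difference between the separate, relaxed molecules of the two sides, left-hand side subtracted from right-hand side; structures are not part of the comparison: reactants and products are the gas-phase ones in both media; the level B3LYP-D3(BJ)/def2-SVP and electronic energy are common to the four reaction energies; a difference of 1.0 kcal/mol or less is too close to call; above that, the lower reaction energy is the more negative or less positive one.

In the gas phase the reaction energy of the methylthio member is -39.1 kcal/mol and that of the ethyl member -37.5 kcal/mol; the methylthio member's reaction energy is the lower of the two, by 1.6 kcal/mol.

In a conductor-like polarizable continuum model of acetonitrile, -35.6 kcal/mol is computed as the reaction energy of the methylthio member, -34.8 kcal/mol as that of the ethyl member; with a difference of 0.8 kcal/mol no lower member is named.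

Run the ethyl member's reaction forwards and the methylthio member's backwards, on paper: the energy of that exchange is the ethyl member's reaction energy less the methylthio member's.

The step from the gas phase to the conductor-like model of acetonitrile changes the reaction energy of the methylthio member by +3.5 kcal/mol and that of the ethyl member by +2.7 kcal/mol; that takes the difference from +1.6 kcal/mol to +0.8 kcal/mol: a change of 0.8 kcal/mol.

From 84 reactions of this class 100 pairs were formed and counted: the median shift of a reaction energy is 3.2 kcal/mol in size, the median change of a difference 0.4 kcal/mol; eight in ten differences change by 0.7 kcal/mol or less; 82 pairs can be ranked in the gas phase, and in the conductor-like model of acetonitrile the ranking is unchanged in 74, reversed in none and lost, as too close, in 8; this pair is one of the pairs counted for the class.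

Given a further pair from this class, the difference in the conductor-like model of acetonitrile can be put equal to the one in the gas phase, a rule that is off by 0.7 kcal/mol or less eight times out of ten; of the 82 ranked pairs the ranking survives in 74; one reaction energy alone shifts by 3.2 kcal/mol in the median, at least double the 0.4 kcal/mol of a difference; the counts compare one setting with the other and give no verdict on the continuum model.

This pair's own difference changes by 0.8 kcal/mol between the two settings, outside the rule's 0.7 kcal/mol; the methylthio member lies lower in the gas phase, while in the conductor-like model of acetonitrile no lower member can be named.

How often such an estimate holds was counted on some computed cases of the class; for further cases it may hold less often.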